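`C=C(N(C)C)[C:6](N)=[O:8].[H][H]`

Bonds to track: C6-Ha and O8-Hb to make, Hb-Ha to break, and the double bond C6-O8 to reduce, all in this reaction: `C=C(N(C)C)[C:6](N)=[O:8].[H][H]>>C=C(N(C)C)[CH:6](N)[OH:8]`. A carbon-hydrogen bond forms, a hydrogen-oxygen bond forms, a hydrogen-hydrogen bond breaks and a carbon-oxygen double bond becomes a single bond: this pattern the step shares with the other members of its class, steps that start from two molecules, all from a public data set, all recomputed alike. For the class it counts which bonds change and which of them share an atom, nothing else in the molecules; no member has more than 9 non-hydrogen atoms.

One partner is a primary amide. C6 is its carbonyl carbon, and O8 is the carbonyl oxygen, double-bonded to C6 and bearing nothing else. Besides O8, C6 carries an unsubstituted amino group and one alkene carbon. That alkene carbon holds a dimethylamino group and is double-bonded to a methylene end. The other partner is plain molecular hydrogen, with Hb bonded to Ha and to nothing else. Hb-Ha breaks, and C6-O8 drops to a single bond. At the saddle point, C6, O8, Hb and Ha form a ring of four atoms. New in the product are C6-Ha and O8-Hb: C6 now bears Ha, O8, the amino group and the alkene carbon, all through single bonds, and O8 is a hydroxyl oxygen carrying Hb.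

Geometries from B3LYP-D3(BJ)/def2-SVP; on them electronic energies in the gas phase, barriers from the separated molecules. +3.7 kcal/mol: by so much this step's barrier moves from B3LYP-D3(BJ)/def2-SVP, 67.2 kcal/mol, to ωB97M-V/def2-TZVP, 70.9 kcal/mol. In its class, 44 steps computed alike, the same change comes to +2.1 kcal/mol in the median and to between +0.9 kcal/mol and +3.1 kcal/mol in eight of ten: this step lies over the upper end of that span. For a next step of this class computed alike, add the class's median to its barrier at B3LYP-D3(BJ)/def2-SVP and allow 1.2 kcal/mol either way for the barrier at ωB97M-V/def2-TZVP: the sum lay that near in eight of ten or more of the steps counted. On this step itself the barrier at B3LYP-D3(BJ)/def2-SVP lies 3.7 kcal/mol from the one at ωB97M-V/def2-TZVP; the median added brings it to 69.3 kcal/mol, 1.6 kcal/mol away: outside the allowance. This step is itself among the 44 steps counted.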